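The question is which bonds change between the named atoms in the step `C[BH-:4](C)[O+:1]=[C:9](C)CC(F)F>>C[B:4](C)[O:1][C@@H:9](C)CC(F)F`, and what barrier the calculation finds for it. The step drawn here, read from left to right, is a hydride shift from boron to carbon in the Lewis adduct of a borane and a carbonyl compound.

In the reactant, boron B4 carries two methyl groups and the hydrogen H4, and it bears a formal negative charge. Its neighbour O1 bears a formal positive charge and is joined to C9 by a double bond. C9 carries a methyl group and a methylene group, and that methylene group carries a difluoromethyl group. The borane part of the adduct is dimethylborane, and the carbonyl part is a ketone whose oxygen is O1. Between the two structures, H4-C9 forms and B4-H4 breaks. C9-O1 drops to a single bond. The product carries no formal charge: B4 has three neighbours, the two methyl carbons and O1, and O1 links B4 to C9. C9 has four different neighbours in the product, namely the former H4, O1, the methyl carbon and the methylene carbon, and it is drawn as a stereocentre with one definite configuration.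

All barriers rest on electronic energies from B3LYP-D3(BJ)/def2-SVP; the structures are the gas-phase ones throughout, and a solvent model is laid on them in single-point calculations; the zero of every barrier is the reactant at its lowest located minimum. In the gas phase this step's barrier is 12.8 kcal/mol; in a conductor-like polarizable continuum model of toluene it is 13.9 kcal/mol: a change of +1.1 kcal/mol. In the class as counted, 257 steps, eight of ten shifts lie from +1.1 kcal/mol to +1.9 kcal/mol, around a median of +1.5 kcal/mol; this step, itself counted, lies at the lower edge of that span. Should a further step of the class come up, the class's rule gives that step's barrier in the conductor-like model of toluene as the one in the gas phase plus 1.5 kcal/mol, in most cases within 0.4 kcal/mol, the span's greatest distance from the median; the margin is as wide as the shift scatters in the class and says nothing of a model's accuracy. This step's barrier by the rule is 12.8 kcal/mol plus 1.5 kcal/mol, which is 14.3 kcal/mol; the calculation in the conductor-like model of toluene gives 13.9 kcal/mol; the gap, 0.4 kcal/mol, lies inside the margin; had nothing been added, 1.1 kcal/mol would lie between the two.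

How often such an estimate holds was counted on some computed cases of the class; for further cases it may hold less often.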